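Bonds to make and break in `O=S(=O)(c1ccccc1)[CH:1]=[N+:7]=[N-:9].FC(F)[C:4]#[CH:5]>>O=S(=O)(c1ccccc1)[C@@H:1]1[N:7]=[N:9][CH:5]=[C:4]1C(F)F`: C1-C4 and N9-C5 form, and C1-N7 drops to a single bond. As drawn, from left to right, this step is a 1,3-dipolar cycloaddition of a diazo compound to an alkyne. On the left stands the diazo compound. C1 carries one hydrogen and a phenylsulfonyl group, attached through its sulfur. C1 is double-bonded to N7, which bears the formal plus charge, and N7 is double-bonded to the terminal N9, which bears the formal minus charge. The partner is a terminal alkyne: C5 carries a hydrogen, C4 carries the difluoromethyl group, and the triple bond C4-C5 lies between them. On the right there is one neutral molecule, a five-membered ring of C1, N7, N9, C5 and C4, with two adjacent nitrogens and three carbons. Every atom of both molecules ends up in it, and no bond is gone outright. C1-C4 joins the carbon end of the diazo unit to the internal alkyne carbon, and N9-C5 joins the terminal nitrogen to the terminal alkyne carbon. C4-C5 is drawn double on this side. The formal charges on N7 and N9 are absent from the product drawing. C1 now holds four different partners (hydrogen, sulfur, N7 and C4), and the drawing gives it a defined configuration. It is the one ring atom with four single bonds. The phenylsulfonyl and difluoromethyl groups stand on neighbouring ring atoms, C1 and C4. One set of geometries, optimised at B3LYP-D3(BJ)/def2-SVP, serves both levels; electronic energies in the gas phase are used throughout; each reaction energy is taken between the separate, relaxed molecules of the two sides. The reaction energy of this step is -52.3 kcal/mol at B3LYP/def2-SVP, -61.5 kcal/mol at B3LYP-D3(BJ)/def2-SVP: the reaction energy shifts by -9.2 kcal/mol. Within the class, over 479 counted steps, shifts run from -9.5 kcal/mol to -5.5 kcal/mol in eight cases of ten, with a median of -7.3 kcal/mol; among those counted, this step lies inside that span. On a further step of the class, take 7.3 kcal/mol off the value at B3LYP/def2-SVP, and the result estimates its reaction energy at B3LYP-D3(BJ)/def2-SVP; the margin is 2.2 kcal/mol, that span's farthest reach from its median; what the margin covers is the shift's spread among the counted steps, not the error of either level. This step by the rule: -52.3 kcal/mol less 7.3 kcal/mol comes to -59.6 kcal/mol, where B3LYP-D3(BJ)/def2-SVP gives -61.5 kcal/mol; 1.9 kcal/mol apart, inside the margin.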